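How high is the barrier for opening this sulfur ring, and how far does that number differ from level to level?

The bonds to make and break can be read from the step as drawn, `C[C:3]1(C)[S:8][CH:5]=[CH:6][CH:1]=[C:4]1c1ccc(C#N)cc1>>C[C:3](C)=[C:4](c1ccc(C#N)cc1)/[CH:1]=[CH:6]\[CH:5]=[S:8]`. S8-C3 is the bond that breaks, and no two atoms that start out unbonded end up bonded. S8, C3, C4, C1, C6 and C5 make up the six-membered ring of the reactant, with two methyl groups on C3 and the aryl ring with its cyano group on C4. Around that ring the drawing shifts its double bonds: C3-C4 rises to a double bond, C4-C1 drops to a single bond, C1-C6 rises to a double bond, C6-C5 drops to a single bond, and S8-C5 rises to a double bond.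

As drawn, from left to right, this step is a six-electron ring opening of a 2H-thiopyran, in which the bond from sulfur to the saturated ring carbon breaks, to an open-chain thiocarbonyl compound with a cis middle double bond.

The saddle point and the minima on both sides were optimised at B3LYP-D3(BJ)/def2-SVP, and every other level here is a single point on those geometries. That leaves two things open. How high does the saddle point stand above the ring? And what does each of the other levels do to that number?

One convention holds for what comes: unless something else is named, an energy here is an electronic energy at B3LYP-D3(BJ)/def2-SVP in the gas phase, and a barrier is counted from the reactant at its lowest located minimum.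

Take the shifts before the barriers. The first of the other levels changes the basis set alone: set against B3LYP-D3(BJ)/def2-SVP, B3LYP-D3(BJ)/def2-TZVP//B3LYP-D3(BJ)/def2-SVP moves the barrier, counted from the reactant at its lowest located minimum, by 0.4 kcal/mol, which counts as about the same, both in electronic energy in the gas phase. The next one brings another functional and another basis set: set against B3LYP-D3(BJ)/def2-SVP, M06-2X/6-31G(d)//B3LYP-D3(BJ)/def2-SVP raises the barrier, counted from the reactant at its lowest located minimum, by 6.0 kcal/mol, both in electronic energy in the gas phase. A third functional comes with the triple-zeta basis set of the first shift: set against B3LYP-D3(BJ)/def2-SVP, ωB97M-V/def2-TZVP//B3LYP-D3(BJ)/def2-SVP raises the barrier, counted from the reactant at its lowest located minimum, by 8.1 kcal/mol, both in electronic energy in the gas phase. The remaining level has a fourth functional and the basis set of the geometry's own level: set against B3LYP-D3(BJ)/def2-SVP, ωB97X-D/def2-SVP//B3LYP-D3(BJ)/def2-SVP raises the barrier, counted from the reactant at its lowest located minimum, by 6.2 kcal/mol, both in electronic energy in the gas phase.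

Now the heights themselves, with the geometry's own level at the head of the list: the barrier in electronic energy above the reactant at its lowest located minimum in the gas phase, always with the saddle point and the minima on both sides as optimised at B3LYP-D3(BJ)/def2-SVP, comes to 22.6 kcal/mol at B3LYP-D3(BJ)/def2-SVP, 23.0 kcal/mol at B3LYP-D3(BJ)/def2-TZVP, 28.6 kcal/mol at M06-2X/6-31G(d), 30.7 kcal/mol at ωB97M-V/def2-TZVP and 28.8 kcal/mol at ωB97X-D/def2-SVP.

The other end of the path is the open-chain thiocarbonyl compound, set against the ring. For that pair the calculation has a reaction energy in electronic energy between the separate, relaxed molecules of the two sides at B3LYP-D3(BJ)/def2-SVP in the gas phase that comes to 16.1 kcal/mol, and beside it a reaction energy in electronic energy between the separate, relaxed molecules of the two sides at B3LYP-D3(BJ)/def2-TZVP//B3LYP-D3(BJ)/def2-SVP in the gas phase that comes to 14.9 kcal/mol. Next comes a reaction energy in electronic energy between the separate, relaxed molecules of the two sides at M06-2X/6-31G(d)//B3LYP-D3(BJ)/def2-SVP in the gas phase that comes to 17.3 kcal/mol. Then come a reaction energy in electronic energy between the separate, relaxed molecules of the two sides at ωB97M-V/def2-TZVP//B3LYP-D3(BJ)/def2-SVP in the gas phase that comes to 19.4 kcal/mol and a reaction energy in electronic energy between the separate, relaxed molecules of the two sides at ωB97X-D/def2-SVP//B3LYP-D3(BJ)/def2-SVP in the gas phase that comes to 18.3 kcal/mol.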